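Which bonds have to be made and broken in the step `C1C[C:4](=[O+:7][O-:2])C1.FC(F)CC[SH:6]>>FC(F)CC[S:6][C:4]1([O:7][OH:2])CCC1`, and what stands at the reacting atoms on each side?

As drawn, from left to right, this step is an addition of the S-H bond of a single thiol molecule across a carbonyl oxide, computed in the gas phase.

C4-S6 and O2-H6 have to be made, and S6-H6 has to be broken. One reactant, `[O-:2][O+:7]=[C:4]1CCC1`, is the carbonyl oxide: C4 belongs to a four-membered ring of carbon atoms, its other three ring members being methylene groups, and it carries a double bond to O7. O7 bears a formal positive charge and is joined to O2, a terminal oxygen with a formal negative charge. The other reactant, `FC(F)CC[SH:6]`, is the thiol: S6 holds H6 and stands at the end of a chain of three carbons, two methylene groups and then a terminal carbon bearing two fluorine atoms. The two reactants end as one molecule, `[OH:2][O:7][C:4]1([S:6]CCC(F)F)CCC1`. In it, C4-S6 is a new bond, H6 passes from S6 to O2, and C4-O7 drops to a single bond. C4 has four single bonds: to S6, to O7 and to its two ring neighbours. S6 links C4 to the fluorinated chain as a thioether sulfur, and O7, O2 and H6 make up a hydroperoxy group on C4. Both formal charges are gone in this molecule.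

Reaction energies are differences between the separate, relaxed molecules of the two sides; the two levels differ in how the energy is computed, not in the structures: the geometries are those of B3LYP-D3(BJ)/def2-SVP; electronic energies in the gas phase are used throughout.

At B3LYP-D3(BJ)/def2-SVP this step's reaction energy is -50.1 kcal/mol; at B3LYP-D3(BJ)/def2-TZVP it is -42.6 kcal/mol: a shift of +7.5 kcal/mol.

In this class, with 92 steps counted, the median shift is +6.0 kcal/mol, with eight of ten between +5.2 kcal/mol and +7.4 kcal/mol; this step, not one of those counted, lies over that span.

As to a further step of the class, add 6.0 kcal/mol to the value at B3LYP-D3(BJ)/def2-SVP, and the result estimates that step's reaction energy at B3LYP-D3(BJ)/def2-TZVP, usually to within 1.4 kcal/mol, that span's farthest reach from its median; it is the shift's spread that the margin measures: how near either level comes to the true value is another matter.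

This step by the rule: -50.1 kcal/mol plus 6.0 kcal/mol comes to -44.1 kcal/mol; the value computed at B3LYP-D3(BJ)/def2-TZVP is -42.6 kcal/mol; the two values lie 1.5 kcal/mol apart, outside the margin; taken over unchanged, the value at B3LYP-D3(BJ)/def2-SVP would lie 7.5 kcal/mol from the one at B3LYP-D3(BJ)/def2-TZVP.

How often such an estimate holds was counted on some computed cases of the class; for further cases it may hold less often.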